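What can be read off the drawings before any energy is asked for? The first partner, `N#C[c:8]1[cH:7][cH:5]o[cH:4]1`, is a five-membered ring with one oxygen atom. C4 and C5 flank that oxygen, C8 carries a cyano group, and C7 carries only hydrogen. The second partner, `[CH2:6]=[CH:9]C(=O)NC`, is an alkene. C9 bears an N-methyl amide group and C6 is a plain methylene end. In the product `CNC(=O)[C@@H:9]1[CH2:6][C@H:4]2O[C@@H:5]1[CH:7]=[C:8]2C#N` the bonds C5-C9 and C4-C6 are new bonds. C7-C8 rises to a double bond. C9-C6 drops to a single bond. The reacting atoms form a ring of six atoms at the transition state, which is endo and has the amide carbonyl group s-cis to the reacting C9-C6 double bond.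

How high should the climb be? The forecaster reasoned that the cyano group pulls electron density out of the ring. It reasoned that the amide carbonyl does the same to the alkene, so that the two partners would be poorly matched. The forecaster judged the amide to be only a moderate help to the alkene. A barrier above that of the unsubstituted ring with the same alkene was therefore expected. For the reaction energy the forecaster argued that two sigma bonds would be won at the price of two pi bonds. It thought that the loss of the ring's cyclic conjugation and the bridged frame of the product would take back part of that gain.

A number needs a convention, and here the level is ωB97M-V/def2-TZVP//B3LYP-D3(BJ)/def2-SVP in the gas phase and the energies are given in electronic energy, unless something else is named; a barrier is counted from the separated molecules. With that fixed, the saddle point stands at a barrier of 19.0 kcal/mol in electronic energy above the separated molecules at ωB97M-V/def2-TZVP//B3LYP-D3(BJ)/def2-SVP in the gas phase. On the height of the climb, the blind forecast of 22.0 kcal/mol for the barrier in electronic energy above the separated molecules at ωB97M-V/def2-TZVP//B3LYP-D3(BJ)/def2-SVP in the gas phase lies 3.0 kcal/mol over the calculated value. The two sides of the equation are linked by a reaction energy of -15.5 kcal/mol in electronic energy between the separate, relaxed molecules of the two sides at ωB97M-V/def2-TZVP//B3LYP-D3(BJ)/def2-SVP in the gas phase. The blind forecast of -14.0 kcal/mol for the reaction energy in electronic energy between the separate, relaxed molecules of the two sides at ωB97M-V/def2-TZVP//B3LYP-D3(BJ)/def2-SVP in the gas phase lies 1.5 kcal/mol over the calculated value and counts as a hit.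

From where else can the count begin? The two partners form a complex, and from there the calculation finds a barrier of 23.3 kcal/mol in electronic energy above the complex of the two partners at ωB97M-V/def2-TZVP//B3LYP-D3(BJ)/def2-SVP in the gas phase.

What do other levels say of the same geometries? Side by side, on the geometries optimised at B3LYP-D3(BJ)/def2-SVP, the saddle point's and those of the minima on both sides, the barrier in electronic energy above the separated molecules in the gas phase comes to 14.3 kcal/mol at B3LYP-D3(BJ)/def2-SVP, 10.8 kcal/mol at PBE0-D3(BJ)/def2-SVP, 17.0 kcal/mol at ωB97X-D/def2-SVP, 20.6 kcal/mol at ωB97X-D/def2-TZVP and 19.0 kcal/mol at ωB97M-V/def2-TZVP. Against the geometry's own level, in electronic energy in the gas phase, the change from B3LYP-D3(BJ)/def2-SVP to PBE0-D3(BJ)/def2-SVP//B3LYP-D3(BJ)/def2-SVP lowers the barrier, counted from the separated molecules, by 3.5 kcal/mol. With another functional, in electronic energy in the gas phase, the change from B3LYP-D3(BJ)/def2-SVP to ωB97X-D/def2-SVP//B3LYP-D3(BJ)/def2-SVP raises the barrier, counted from the separated molecules, by 2.7 kcal/mol, and in electronic energy in the gas phase, the change from B3LYP-D3(BJ)/def2-SVP to ωB97X-D/def2-TZVP//B3LYP-D3(BJ)/def2-SVP raises the barrier, counted from the separated molecules, by 6.3 kcal/mol.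

What does a surrounding medium do? For acetonitrile, going from the gas phase to the SMD (solvation model based on density) continuum model of acetonitrile at B3LYP-D3(BJ)/def2-SVP, in electronic energy, moves the barrier, counted from the separated molecules, by 0.5 kcal/mol, which counts as about the same. For toluene, going from the gas phase to the SMD (solvation model based on density) continuum model of toluene at B3LYP-D3(BJ)/def2-SVP, in electronic energy, moves the barrier, counted from the separated molecules, by 0.1 kcal/mol, which counts as about the same.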